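Given the step `[H]/N=[C:6](\[C:3](=O)O)[C:4](=O)[N:5](N)N>>N=[C:6]=[C:4]=O.N[N:5](N)[C:3](=O)O`, which bonds have to be made and broken between the labelled atoms, how far is its barrier corrected between two kinds of energy, and what margin does a further step of its class need?

What changes in this step is this: a carbon-nitrogen bond forms, a carbon-carbon bond breaks, a carbon-nitrogen bond breaks and a carbon-carbon single bond becomes a double bond; the class of this step holds steps that start from one molecule, taken from two public data sets and computed anew, that share one pattern of such changes with it. Of a structure only the changing bonds, and which of them have an atom in common, decide on membership; 10 non-hydrogen atoms is the largest member's size.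

N5-C3 has to be made, C3-C6 and N5-C4 have to be broken, and C4-C6 rises to a double bond. The reactant is one open-chain molecule with no ring as drawn. Its central carbon, C6, carries a doubly bonded imine nitrogen with its hydrogen and has two carbon neighbours. One neighbour, C3, is the carbon of a carboxylic acid group, with a carbonyl oxygen and a hydroxy group. The other neighbour, C4, is a carbonyl carbon that forms an amide group with N5. N5 has three single bonds: beyond C4 it bears two amino groups, and it stands at the centre of a chain of three nitrogen atoms. In the reactant N5 and C3 stand apart, with C4 and C6 between them on the chain. At the saddle point the reacting atoms N5, C3, C6 and C4 form a ring of four atoms.

The step gives two molecules. In `N=[C:6]=[C:4]=O` what is new is the unbroken run of double bonds from the imine nitrogen through C6 and C4 to the carbonyl oxygen: C6 now bears two double bonds, and so does C4. In `N[N:5](N)[C:3](=O)O` the new bond is N5-C3: C3 now bears N5 in place of C6, and N5 bears C3 in place of C4.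

Both barriers count from the minimum at the reactant end of the path, at B3LYP-D3(BJ)/def2-SVP, with geometries and harmonic frequencies of that level, as an ideal gas at 298.15 K and 1 atm; in this class one molecule passes through the saddle point. To the electronic barrier are added the changes in zero-point energy and thermal enthalpy and the entropy term, which is minus the temperature times the change in entropy. This step's barrier is 61.4 kcal/mol in electronic energy and 61.0 kcal/mol in free energy: a correction of -0.4 kcal/mol. Over 387 counted steps of the class: a median correction of -1.9 kcal/mol, -3.4 kcal/mol to -0.8 kcal/mol for four in five; this step's correction lies over that range. With 1.9 kcal/mol taken off, the electronic barrier met the barrier in free energy within 1.5 kcal/mol in at least four of five counted steps; the same serves for a further step of the class. Tried on this step: 61.4 kcal/mol with 1.9 kcal/mol taken off comes to 59.5 kcal/mol; the calculation gives 61.0 kcal/mol: 1.5 kcal/mol off, inside the margin; the margin is the greater distance from the median to an end of the range, so a step past the end nearer the median may still fall inside it.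

How often such an estimate holds was counted on some computed cases of the class; for further cases it may hold less often.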